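`N#C[C:3]#[N+:5][O-:2].COC(=O)[C:8]#[C:9]C(F)(F)F`

Notes to self on the five-atom ring where everything happens: O2, N5, C3, C8 and C9 are the reacting atoms at the saddle point. O2, N5 and C3 come from `N#C[C:3]#[N+:5][O-:2]`, where C3 also carries a cyano group. C8 and C9 are the two alkyne carbons of `COC(=O)[C:8]#[C:9]C(F)(F)F`; C8 bears the methyl ester group and C9 the trifluoromethyl group.

Reading the drawn structures: C3-C8 forms and O2-C9 forms. That closes a ring, and the product is `COC(=O)[c:8]1[c:3](C#N)[n:5][o:2][c:9]1C(F)(F)F`, with the ester group and the cyano group on neighbouring ring carbons and the trifluoromethyl group next to the ring oxygen.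

Questions to keep open while reading on. How high is the climb to this saddle point? And if somebody quotes "the barrier" for it, which number do they mean?

Convention before any value appears: energies are given in electronic energy at ωB97M-V/def2-TZVP//B3LYP-D3(BJ)/def2-SVP in the gas phase, unless something else is named, and a barrier is counted from the separated molecules.

With that settled, the calculation puts a 12.1 kcal/mol barrier in electronic energy above the separated molecules at ωB97M-V/def2-TZVP//B3LYP-D3(BJ)/def2-SVP in the gas phase on this step.

That is one answer for one saddle point. The geometries can stay as they are while the energy is evaluated again with other methods, and each gets its own value. What does that do to the quoted height?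

Start with the change of basis within the geometry's own functional: going from B3LYP-D3(BJ)/def2-SVP to B3LYP-D3(BJ)/6-31G(d)//B3LYP-D3(BJ)/def2-SVP, in electronic energy in the gas phase, lowers the barrier, counted from the separated molecules, by 2.1 kcal/mol.

Next, the change to another functional on the same structures: going from B3LYP-D3(BJ)/def2-SVP to ωB97X-D/6-311+G(d,p)//B3LYP-D3(BJ)/def2-SVP, in electronic energy in the gas phase, raises the barrier, counted from the separated molecules, by 5.0 kcal/mol.

For later use, all four side by side, so I always write down which one I am quoting: keeping the structures of the saddle point and of the minima on both sides as B3LYP-D3(BJ)/def2-SVP gave them, the barrier in electronic energy above the separated molecules in the gas phase is 9.4 kcal/mol at B3LYP-D3(BJ)/def2-SVP, 7.2 kcal/mol at B3LYP-D3(BJ)/6-31G(d), 14.4 kcal/mol at ωB97X-D/6-311+G(d,p) and 12.1 kcal/mol at ωB97M-V/def2-TZVP.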